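In the diene `[CH2:6]=[CH:2][C:8]1=[CH:3]CCC1` a vinyl group hangs on a five-membered ring: C6 is the free methylene end, C2 the next carbon, C8 the ring carbon that bears the vinyl group, and C3 its doubly bonded neighbour within the ring. In the second molecule, `[CH2:5]=[CH:7][N+](=O)[O-]`, the nitro group sits on C7, and C5 is a methylene end. The product `O=[N+]([O-])[C@@H:7]1[CH2:6][CH:2]=[C:8]2CCC[C@@H:3]2[CH2:5]1` shows what must happen. C6-C7 forms and C3-C5 forms. C6-C2, C8-C3 and C7-C5 each drop to a single bond. C2-C8 rises to a double bond. The reacting atoms make a ring of six atoms at the transition state, which is endo.

The forecaster mistakenly reasoned that the ring keeps the diene close to the arrangement needed for ring closure, so that reaching it should cost hardly anything (in fact the C2-C8 single bond lies outside the ring, and the vinyl group can turn about it). It thought the nitro group would draw electron density from the alkene and that an alkyl-substituted diene should pair well with such a partner. From this a moderate climb was expected. For the reaction energy the forecaster argued that two pi bonds would be traded for two sigma bonds, and that the added alkyl groups on the new double bond should help somewhat. A clear release of energy was therefore expected.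

A convention comes before any number: what follows is electronic energy at ωB97M-V/def2-TZVP on geometries from B3LYP-D3(BJ)/def2-SVP in the gas phase wherever nothing else is named, with each barrier counted from the separated molecules. For the saddle point the calculation finds a barrier of 12.7 kcal/mol in electronic energy above the separated molecules at ωB97M-V/def2-TZVP//B3LYP-D3(BJ)/def2-SVP in the gas phase. On this height, the blind forecast of 14.0 kcal/mol for the barrier in electronic energy above the separated molecules at ωB97M-V/def2-TZVP//B3LYP-D3(BJ)/def2-SVP in the gas phase came out 1.3 kcal/mol too high, which counts as a hit. The other side of the step lies at a -49.5 kcal/mol reaction energy in electronic energy between the separate, relaxed molecules of the two sides at ωB97M-V/def2-TZVP//B3LYP-D3(BJ)/def2-SVP in the gas phase. The blind forecast of -39.0 kcal/mol for the reaction energy in electronic energy between the separate, relaxed molecules of the two sides at ωB97M-V/def2-TZVP//B3LYP-D3(BJ)/def2-SVP in the gas phase came out 10.5 kcal/mol too high.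

The same saddle point carries other numbers once the kind of energy changes. As to vibrations at rest, going from electronic energy to electronic energy with zero-point energy at B3LYP-D3(BJ)/def2-SVP in the gas phase raises the barrier, counted from the separated molecules, by 1.9 kcal/mol. For the thermal terms, going from electronic energy to enthalpy at B3LYP-D3(BJ)/def2-SVP in the gas phase moves the barrier, counted from the separated molecules, by 1.0 kcal/mol, which counts as about the same. With the entropy term included, the result is a barrier of 28.3 kcal/mol in free energy (harmonic, 1 atm) above the separated molecules at ωB97M-V/def2-TZVP//B3LYP-D3(BJ)/def2-SVP in the gas phase. A gentler handling of the soft vibrations leads to a barrier of 28.7 kcal/mol in free energy (low modes after Grimme, 1 atm) above the separated molecules at ωB97M-V/def2-TZVP//B3LYP-D3(BJ)/def2-SVP in the gas phase. The standard state of a free energy for dissolved species is a fixed concentration of one mole per litre in place of a fixed gas pressure. Quoted for that state, the harmonic value becomes a barrier of 26.4 kcal/mol in free energy (harmonic, 1 M) above the separated molecules at ωB97M-V/def2-TZVP//B3LYP-D3(BJ)/def2-SVP in the gas phase.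

The remaining choice is the starting point of the count. The two molecules can meet in a complex ahead of the saddle point, and from there the computed value is a barrier of 15.1 kcal/mol in electronic energy above the complex of the two partners at ωB97M-V/def2-TZVP//B3LYP-D3(BJ)/def2-SVP in the gas phase. On the level of the geometries, counted from the complex of the two partners the barrier in electronic energy at B3LYP-D3(BJ)/def2-SVP in the gas phase is 4.5 kcal/mol higher than counted from the separated molecules. One caution: in a basis of this size each partner borrows the other's basis functions once the two are close, which lowers the complex and the transition state by a few kcal/mol against the separated molecules (basis-set superposition).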